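`Fc1ccc([C:5]#[N+:7][O-:6])cc1.CS[C:2]#[CH:9]`

Two bonds have to be made: C5-C2 and O6-C9. The reaction as drawn is `Fc1ccc([C:5]#[N+:7][O-:6])cc1.CS[C:2]#[CH:9]>>CS[c:2]1[c:5](-c2ccc(F)cc2)[n:7][o:6][cH:9]1`. I take the left side apart. One partner is `[O-:6][N+:7]#[C:5]c1ccc(F)cc1`. In it C5 carries the fluorinated benzene ring, and the chain runs C5, N7, O6. N7 bears a formal plus charge and O6 a formal minus charge. C5-N7 is drawn as a triple bond. The other partner is `[CH:9]#[C:2]SC`. C2 carries the methylthio group through sulfur, C9 carries a hydrogen, and C2-C9 is drawn as a triple bond.

Now the right side, `CS[c:2]1[cH:9][o:6][n:7][c:5]1-c1ccc(F)cc1`. I walk round its new ring: C2, C5, N7, O6, C9, and back to C2. That ring has five atoms. C5-N7, N7-O6 and C2-C9 all lie in it. The methylthio group stays on C2. The fluorinated benzene ring stays on C5, and the fluorine stays on that benzene ring. C9 keeps its hydrogen. The right side carries no formal charge.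

So I fix the mapping. The two ends of the chain, C5 and O6, meet the two ends of the triple bond. C5 goes to C2, and O6 goes to C9. N7 gets no new bond. I commit to that.

The step drawn here, read from left to right, is a 1,3-dipolar cycloaddition of a nitrile oxide to an alkyne.

I need numbers now. Unless the sentence names something else, read every energy as electronic energy at B3LYP-D3(BJ)/def2-SVP in the gas phase and every barrier as measured from the complex of the two partners. The bond orders are of Wiberg's kind, in the IAO basis.

I look at C5 and C2, then O6 and C9, on the climb. Once 26% of the stretch of the path in which the bonds change lies behind, the electronic energy at B3LYP-D3(BJ)/def2-SVP in the gas phase has come to 17.6 kcal/mol above the complex of the two partners; C5-C2 measures 2.30 Å (bond order 0.23), O6-C9 measures 2.24 Å (0.22).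

Where does the transition state lie? The transition state is reached at 27% of the stretch of the path in which the bonds change.

How high is the barrier? The calculation gives a 17.6 kcal/mol barrier at B3LYP-D3(BJ)/def2-SVP in the gas phase, in electronic energy, above the complex of the two partners. Beside it stands a 19.6 kcal/mol barrier at ωB97M-V/def2-TZVP//B3LYP-D3(BJ)/def2-SVP in the gas phase, in electronic energy, above the complex of the two partners.

How far have the two forming bonds come at the transition state? Early or late is judged here by the bond orders: on average the two forming bonds have come 20% of their way at the transition state (early under 40%, late over 60%), which makes it early; the place on the way, in per cent of the stretch, is a second measure. I note one plain statement on the shape of the path: along the path the bonds change in one stage.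

Then I return to C5 and C2, and to O6 and C9, on the far side of the transition state. Once 77% of the stretch of the path in which the bonds change lies behind, the electronic energy at B3LYP-D3(BJ)/def2-SVP in the gas phase has come to 25.2 kcal/mol below the complex of the two partners; C5-C2 measures 1.69 Å (bond order 0.94), O6-C9 measures 1.72 Å (0.83).

The path goes on beyond the point at 77% of that stretch: the energy there is still 45.7 kcal/mol above the minimum at the product end of the path. I end with a reaction energy of -70.9 kcal/mol at B3LYP-D3(BJ)/def2-SVP in the gas phase, in electronic energy, between the minima at the two ends of the path.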